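What happens in this step, how high is its barrier, and what should I allow for on the next step of its kind?

Let us begin with the drawing, read from left to right: `CN(C)C(=O)[C@@H:9]([CH3:1])[S@@:5](C)=[O:8]>>CN(C)C(=O)[CH:9]=[CH2:1].C[S:5][OH:8]`. As drawn, from left to right, this step is a sulfoxide syn elimination.

Take the reactant from C9 outwards. C9 has four different neighbours: one hydrogen, the methyl carbon C1, the sulfur S5 and the carbonyl carbon of a dimethylamide group, and its configuration is drawn as defined. S5 is a stereocentre as well: it bears C9, a methyl group of its own and the oxygen O8. C1 carries three hydrogens, and we will call one of them H1. The named atoms lie along one connected chain: H1 on C1, C1 on C9, C9 on S5, and S5 on O8. The two ends of that chain are H1 and O8, and these are the atoms that become bonded.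

Now the changes, all in the same step. H1-C1 breaks, and H1 passes to O8, where the new bond H1-O8 forms. C9-S5 breaks, and this takes the sulfur and its oxygen off the carbon skeleton. C1-C9 rises to a double bond, and S5-O8 drops to a single bond.

Two molecules come out. In `[CH2:1]=[CH:9]C(=O)N(C)C` the new feature is the double bond between C9 and C1, with C9 bearing one hydrogen and the amide carbonyl, and C1 bearing two hydrogens. In `C[S:5][OH:8]` the oxygen O8 now bears the former H1.

On geometries from B3LYP-D3(BJ)/def2-SVP throughout: electronic energies in the gas phase, with barriers from the reactant at its lowest located minimum.

35.9 kcal/mol at M06-2X/def2-TZVP, 37.3 kcal/mol at ωB97M-V/def2-TZVP: this step's barrier moves by +1.4 kcal/mol between the two.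

The class's own record, 35 steps computed alike: a median move of +1.6 kcal/mol, eight of ten from +1.1 kcal/mol to +1.9 kcal/mol: this step lies inside that span.

In eight of ten or more of these steps the class's median, added to the barrier at M06-2X/def2-TZVP, gave the barrier at ωB97M-V/def2-TZVP to within 0.5 kcal/mol: on a next step of the class computed alike allow for that much.

For this step the sum is 37.5 kcal/mol and the barrier at ωB97M-V/def2-TZVP 37.3 kcal/mol: 0.2 kcal/mol apart, within the allowance; with nothing added the two barriers lie 1.4 kcal/mol apart; this step is itself among the 35 steps counted.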